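In `CC(=O)c1c[c:8](=[O:7])[nH:9]cn1.[OH2:4]>>CC(=O)c1c[c:8]([OH:7])[n:9]cn1.[OH2:4]`, two bonds form, H9-O4 and O7-H4, and two break, H9-N9 and O4-H4. The step drawn here, read from left to right, is a tautomerisation by a 1,3-proton shift over one relay molecule. Partner A is `CC(=O)c1c[c:8](=[O:7])[nH:9]cn1`, which bears H9, O7, C8 and N9, and partner B is `[OH2:4]`, which bears O4 and H4.

What do the drawn structures settle? The ring is six-membered and contains two nitrogens. N9 carries H9 and is bonded to C8. C8 carries O7, and C8-O7 drops to a single bond. One ring carbon separates C8 from the ring carbon that bears the acetyl group. O4 carries H4 on the left of the drawing and the former H9 on the right, so H9 travels from N9 to O4 and H4 travels from O4 to O7.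

The drawing leaves the rest open. Does one transition state carry both hydrogens, or does a stop lie between their transfers? Has H9 left N9 by the time H4 reaches O7? What separates the atoms at the saddle point? What does the step cost, and where does it end?

As for a stop on the way, along the path the bonds change in one stage. For the two hydrogens, along the path H9-O4 and H9-N9 change together, and along the path O7-H4 and O4-H4 change together.

Lengths at the saddle point mean little without reference values. The two bonds that break begin with H9-N9 at 1.03 Å at the reactant end of the path and O4-H4 at 0.98 Å. The two new bonds finish with H9-O4 at 0.98 Å at the product end of the path and O7-H4 at 1.00 Å. Between these ends, the optimised saddle point has lengths of 1.13 Å for H9-O4 and 1.38 Å for O7-H4 and 1.43 Å for H9-N9 and 1.11 Å for O4-H4 at the transition state.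

To turn lengths into progress, a measure of bonding is needed: by bond order is meant the Wiberg bond order in the IAO basis, by charge the IAO charge, at B3LYP-D3(BJ)/ma-def2-SVP (with p functions on hydrogen). For the transfer of H9, H9-O4 stands at 63% of its change in bond order at the transition state, and H9-N9 stands at 62% of its change in bond order. For the transfer of H4, O7-H4 stands at 36% of its change in bond order, and O4-H4 stands at 36% of its change in bond order. Where does the saddle point lie between the two ends? On average the four forming and breaking bonds stand at 49% of their change in bond order, and the transition state is central.

Which partner gives electrons? Partner B has given up 0.15 e of charge at the transition state, and partner A has taken up 0.15 e of charge at the transition state.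

Now the price. For the energies, the setting, unless another is named: electronic energy, ωB97M-V/def2-TZVP//B3LYP-D3(BJ)/ma-def2-SVP (with p functions on hydrogen), a conductor-like polarizable continuum model of water, with a barrier measured from the complex of the two partners; the geometries were optimised in that medium too. What does it take to bend each partner into shape? The electronic distortion energy of partner B at B3LYP-D3(BJ)/ma-def2-SVP (with p functions on hydrogen) in a conductor-like polarizable continuum model of water, 9.2 kcal/mol, is smaller than that of partner A, 44.1 kcal/mol. Set against that stands an electronic interaction energy of -43.3 kcal/mol between the two distorted partners at the transition state at B3LYP-D3(BJ)/ma-def2-SVP (with p functions on hydrogen) in a conductor-like polarizable continuum model of water.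

How high is the climb from the complex? The calculation arrives at a 16.4 kcal/mol barrier in electronic energy above the complex of the two partners at ωB97M-V/def2-TZVP//B3LYP-D3(BJ)/ma-def2-SVP (with p functions on hydrogen) in a conductor-like polarizable continuum model of water. And where does the step end? The path closes with a reaction energy of 3.5 kcal/mol in electronic energy between the minima at the two ends of the path at ωB97M-V/def2-TZVP//B3LYP-D3(BJ)/ma-def2-SVP (with p functions on hydrogen) in a conductor-like polarizable continuum model of water.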